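Student: How high is the barrier when this tetrazole gives up its nitrogen molecule, `CC(=O)c1ccc(-[n:5]2[n:1][n:7][c:9](C)[n:2]2)cc1>>CC(=O)c1ccc([N-:5][N+:2]#[C:9]C)cc1.[N:1]#[N:7]`?

Tutor: Start with the bonds that have to be made and broken. Two bonds break, C9-N7 and N5-N1, and no bond forms between atoms that were apart. Now read the reactant. Its tetrazole is a five-membered ring of four nitrogens and one carbon, and walking round it you meet N5, N1, N7, C9 and N2, with N2 joined back to N5. C9 carries the methyl group. N5 carries the aryl ring, and the acetyl group stands para to N5 on that ring.

Take a pencil and cut the ring at C9-N7 and at N5-N1. N1 and N7 are neighbours between the two cuts, so they leave as a pair, and that pair is the nitrogen molecule on the right of the arrow, with N1-N7 drawn as a triple bond. The other fragment is an open chain: the three atoms N5, N2 and C9 stay linked in that order. In this chain C9-N2 is drawn as a triple bond as well, N2 bears a positive formal charge and N5 a negative one. Count the nitrogens as a check: four on the left, two in the small molecule and two in the chain. The methyl group stays on C9 and the aryl part stays on N5; the aryl ring and the acetyl group appear in no bond change of this step. So the reaction is one step from a closed ring to two separate molecules, and your question is the height of the saddle point on that path.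

Each number in a solvent rests on single points at the gas-phase geometries, in electronic energy at B3LYP-D3(BJ)/def2-SVP, and is set against the gas phase; the barrier is counted from the minimum at the reactant end of the path; up to 0.5 kcal/mol counts as about the same. For this ring cleavage the calculation finds a barrier of 37.6 kcal/mol in the gas phase. In acetonitrile the conductor-like model raises the barrier by 0.5 kcal/mol and SMD raises it by 1.4 kcal/mol: the first counts as about the same as in the gas phase. In toluene the conductor-like model raises the barrier by 0.4 kcal/mol and SMD raises it by 1.1 kcal/mol: the first counts as about the same as in the gas phase. In the conductor-like model the barrier comes out about the same in acetonitrile and in toluene: 0.1 kcal/mol apart. By charge is meant the IAO charge. The labelled atoms are N5, N1, N7, C9 and N2, the atoms of the tetrazole ring as drawn; C9-N7 and N5-N1 break, and C9-N2 and N1-N7 stand as triple bonds in the products. Signs aside, the labelled atoms bear 0.49 e less charge at the transition state than at the reactant end of the path. Of every 100 steps computed alike whose labelled atoms bear over 0.10 e less charge, signs aside, at the transition state, acetonitrile in the conductor-like model lowers the barrier in 31, leaves it about the same in 36 and raises it in 33: this step is one of the 36 with about the same barrier; in SMD acetonitrile raises this step's barrier.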